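Student: Given these two molecules, how do I follow their reaction from the structures onward?

Tutor: Start with what is drawn and take it atom by atom. In `C[N-:1][N+:8]#[C:3]c1ccc(F)cc1`, N1 carries a methyl group and the formal negative charge. Next to it stands N8 with the formal positive charge, and N8 is tied by a triple bond to C3. C3 in turn carries the fluorophenyl group, with the fluorine para to the point of attachment. So the reacting chain runs N1, N8, C3, and each of its two outer atoms bears one substituent. The other partner, `[CH2:9]=[CH2:5]`, has two methylene ends, C9 and C5, joined by a double bond.

Put the two side by side and you have the reaction as drawn: `C[N-:1][N+:8]#[C:3]c1ccc(F)cc1.[CH2:9]=[CH2:5]>>C[N:1]1[N:8]=[C:3](c2ccc(F)cc2)[CH2:9][CH2:5]1`. As drawn, from left to right, this step is a 1,3-dipolar cycloaddition of a nitrile imine to an alkene.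

Now read the changes off the drawing. Two bonds form, C3-C9 and N1-C5. C9-C5 drops to a single bond. C3-N8 is drawn triple on the left and double on the right. The product `C[N:1]1[CH2:5][CH2:9][C:3](c2ccc(F)cc2)=[N:8]1` holds a ring of five atoms, with the methyl group on N1 and the fluorophenyl group on C3. Its drawing shows no formal charge on N1 or N8.

The next part needs numbers, and two conventions go with them. From here on, unless the sentence names something else, read every energy as electronic energy at B3LYP-D3(BJ)/def2-SVP in the gas phase and every barrier as measured from the complex of the two partners. The charges are IAO charges and the bond orders are of Wiberg's kind, in the IAO basis.

Keep your eye on two pairs of atoms, C3 with C9 and N1 with C5, the atoms of the new bonds. In the calculation, the point at 2% of the stretch of the path in which the bonds change has an electronic energy at B3LYP-D3(BJ)/def2-SVP in the gas phase of 2.0 kcal/mol above the complex of the two partners, with 2.71 Å for C3-C9 (bond order 0.07), 2.73 Å for N1-C5 (0.07).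

Where does the transition state lie? 32% of the stretch of the path in which the bonds change lies before the transition state.

How high is the barrier there? The calculation gives a barrier of 4.4 kcal/mol at B3LYP-D3(BJ)/def2-SVP in the gas phase, in electronic energy, above the complex of the two partners. The same saddle point carries a barrier of 7.1 kcal/mol at ωB97M-V/def2-TZVP//B3LYP-D3(BJ)/def2-SVP in the gas phase, in electronic energy, above the complex of the two partners.

How far have the bond changes come at that saddle point? Judged by how far the bond changes have come at the transition state, 21% on average (under 40% early, over 60% late), the transition state is early; the per cent of the stretch says where it lies on the way, which is another measure. The path has a single stage.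

Now go on along the path and look again at C3 and C9, and at N1 and C5: the point at 51% of the stretch of the path in which the bonds change has an electronic energy at B3LYP-D3(BJ)/def2-SVP in the gas phase of 0.1 kcal/mol above the complex of the two partners, with 2.12 Å for C3-C9 (bond order 0.51), 2.22 Å for N1-C5 (0.43). From the point at 51% of that stretch the energy has 65.7 kcal/mol yet to fall to the minimum at the product end of the path. The step has a reaction energy of -65.6 kcal/mol at B3LYP-D3(BJ)/def2-SVP in the gas phase, in electronic energy, between the minima at the two ends of the path.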